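In `C=C[C:7]#[N+:2][O-:4].COC(=O)[C:5](Cl)=[CH2:6]>>C=C[C:7]1=[N:2][O:4][CH2:6][C@:5]1(Cl)C(=O)OC` two bonds have to be made, C7-C5 and O4-C6, and no drawn bond has to break outright. C7-N2 drops to a double bond, starting as the triple bond of the nitrile oxide, and C5-C6 drops to a single bond, starting as the double bond of the alkene. Reading the left-hand structures atom by atom sets out what each partner brings. C7 carries the vinyl group and has just two neighbours, the vinyl carbon and N2. N2 bears a formal positive charge. O4 is bonded to N2 alone and bears a formal negative charge. In the alkene, C5 carries the chlorine and the ester group, and C6 is the methylene end with its two hydrogens. The product as drawn states which end meets which: C7 bonds to C5, and O4 bonds to C6. Three atoms of the nitrile oxide and two of the alkene thus make up a ring of five atoms in the product, with oxygen next to nitrogen and no formal charge remaining. In that ring C5 has four different substituents, namely the chlorine, the ester group, C6 and C7, and it is drawn with one configuration. C6 keeps both hydrogens and gains O4 as a neighbour. The ester group is untouched by the drawn changes. At the saddle point the reacting atoms form a ring of five atoms, and the ester carbonyl group is s-cis to the reacting C5-C6 double bond.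

Each number in a solvent rests on single points at the gas-phase geometries, in electronic energy at B3LYP-D3(BJ)/def2-SVP, and is set against the gas phase; the barrier is counted from the complex of the two partners; up to 0.5 kcal/mol counts as about the same. For this step the calculation gives a barrier of 16.4 kcal/mol in the gas phase. The vinyl group stays bonded to C7 in every structure of this step. Acetonitrile raises the barrier by 0.6 kcal/mol in the conductor-like model and raises it by 0.7 kcal/mol in SMD. Toluene raises the barrier by 0.3 kcal/mol in the conductor-like model and raises it by 0.8 kcal/mol in SMD: the first counts as about the same as in the gas phase. The chlorine stays on C5, the carbon that also holds the ester group. Acetonitrile and toluene leave the barrier about where the other does, 0.3 kcal/mol apart, both in the conductor-like model. By charge is meant the IAO charge. The labelled atoms are C7, N2 and O4 of the nitrile oxide and C5 and C6 of the alkene; at them C7-C5 and O4-C6 form, C7-N2 drops to a double bond and C5-C6 drops to a single bond. At the transition state the labelled atoms bear 0.12 e less charge, signs aside, than at the reactant end of the path. Take 100 steps computed alike whose labelled atoms bear over 0.10 e less charge, signs aside, at the transition state: acetonitrile in the conductor-like model lowers the barrier in 31 of them, leaves it about the same in 36 and raises it in 33; this step is among the 33 with the higher barrier; in SMD acetonitrile raises this step's barrier.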